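Which bonds have to be made and broken in `Fc1ccccc1[C:9]#[N+:7][CH-:1][C:2](C1CC1)=[O:3]>>Fc1ccccc1-[c:9]1[o:3][c:2](C2CC2)[cH:1][n:7]1`? One bond forms, C9-O3, and none breaks as drawn. On the left you have an open chain: C9 carries the fluorophenyl ring and is triply bonded to N7, N7 bears the plus charge, C1 bears the minus charge, and C2 holds the cyclopropyl ring and the double bond to O3. Closing C9-O3 gives a ring of five atoms: C9, O3, C2, C1 and N7. What else has to give way? C2-O3 drops to a single bond. C1-C2 rises to a double bond. C9-N7, triple in the drawing, is a double bond in the ring. The step drawn here, read from left to right, is a ring closure of a C-acyl nitrile ylide to an oxazole.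

You find the saddle point and the minima on both sides optimised at B3LYP-D3(BJ)/def2-SVP, and every other level you meet today is a single point on those geometries. Two questions are open. How high is the barrier to closing C9-O3? How far does that number differ from level to level? The setting, unless another is named: electronic energy, B3LYP-D3(BJ)/def2-SVP, the gas phase, with a barrier measured from the reactant at its lowest located minimum.

Begin with the shifts. What does the dispersion term do? At B3LYP-D3(BJ)/def2-SVP, in electronic energy, the D3(BJ) dispersion term moves the barrier, counted from the reactant at its lowest located minimum, by 0.9 kcal/mol: the two values count as about the same. What about the basis set? With B3LYP-D3(BJ)/def2-SVP as the reference, B3LYP-D3(BJ)/def2-TZVP//B3LYP-D3(BJ)/def2-SVP moves the barrier, counted from the reactant at its lowest located minimum, by no more than 0.4 kcal/mol, in electronic energy in the gas phase: the two values count as about the same. And a second functional on the original basis set? With B3LYP-D3(BJ)/def2-SVP as the reference, PBE0-D3(BJ)/def2-SVP//B3LYP-D3(BJ)/def2-SVP moves the barrier, counted from the reactant at its lowest located minimum, by no more than 0.2 kcal/mol, in electronic energy in the gas phase: the two values count as about the same. And that functional on the other basis set? With B3LYP-D3(BJ)/def2-SVP as the reference, PBE0-D3(BJ)/def2-TZVP//B3LYP-D3(BJ)/def2-SVP moves the barrier, counted from the reactant at its lowest located minimum, by no more than 0.4 kcal/mol, in electronic energy in the gas phase: the two values count as about the same. One level remains. With B3LYP-D3(BJ)/def2-SVP as the reference, M06-2X/def2-TZVP//B3LYP-D3(BJ)/def2-SVP gives a barrier, counted from the reactant at its lowest located minimum, that is 1.4 kcal/mol higher, in electronic energy in the gas phase.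

Now the barriers themselves, in the same order of levels. The calculation opens the series with a barrier of 2.1 kcal/mol in electronic energy above the reactant at its lowest located minimum at B3LYP/def2-SVP//B3LYP-D3(BJ)/def2-SVP in the gas phase. The geometry's own level has a barrier of 1.2 kcal/mol in electronic energy above the reactant at its lowest located minimum at B3LYP-D3(BJ)/def2-SVP in the gas phase. Next comes a barrier of 1.6 kcal/mol in electronic energy above the reactant at its lowest located minimum at B3LYP-D3(BJ)/def2-TZVP//B3LYP-D3(BJ)/def2-SVP in the gas phase. For the second functional you read a barrier of 1.4 kcal/mol in electronic energy above the reactant at its lowest located minimum at PBE0-D3(BJ)/def2-SVP//B3LYP-D3(BJ)/def2-SVP in the gas phase. Its partner level has a barrier of 1.6 kcal/mol in electronic energy above the reactant at its lowest located minimum at PBE0-D3(BJ)/def2-TZVP//B3LYP-D3(BJ)/def2-SVP in the gas phase. The series closes with a barrier of 2.6 kcal/mol in electronic energy above the reactant at its lowest located minimum at M06-2X/def2-TZVP//B3LYP-D3(BJ)/def2-SVP in the gas phase.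

Where does the path end once the ring is closed? Take the levels in the same order again. You start with a reaction energy that comes to -36.6 kcal/mol in electronic energy between the reactant and the product, each at its lowest located minimum at B3LYP/def2-SVP//B3LYP-D3(BJ)/def2-SVP in the gas phase. The geometry's own level has a reaction energy that comes to -37.5 kcal/mol in electronic energy between the reactant and the product, each at its lowest located minimum at B3LYP-D3(BJ)/def2-SVP in the gas phase. Next comes a reaction energy that comes to -35.1 kcal/mol in electronic energy between the reactant and the product, each at its lowest located minimum at B3LYP-D3(BJ)/def2-TZVP//B3LYP-D3(BJ)/def2-SVP in the gas phase. The second functional brings a reaction energy that comes to -43.2 kcal/mol in electronic energy between the reactant and the product, each at its lowest located minimum at PBE0-D3(BJ)/def2-SVP//B3LYP-D3(BJ)/def2-SVP in the gas phase. Its partner level has a reaction energy that comes to -42.1 kcal/mol in electronic energy between the reactant and the product, each at its lowest located minimum at PBE0-D3(BJ)/def2-TZVP//B3LYP-D3(BJ)/def2-SVP in the gas phase. The series closes with a reaction energy that comes to -42.7 kcal/mol in electronic energy between the reactant and the product, each at its lowest located minimum at M06-2X/def2-TZVP//B3LYP-D3(BJ)/def2-SVP in the gas phase.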